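`COC(=O)c1ccc([S@@:2](=[O:9])[C@@H:7](C)[CH3:3])cc1`

Sulfur S2 carries three groups as drawn: the doubly bonded oxygen O9, a benzene ring with a methyl ester opposite the sulfur, and the carbon C7. C7 bears one methyl group and the methyl carbon C3, and C3 holds H3.

What does the step do to these atoms? Drawn whole, it is `COC(=O)c1ccc([S@@:2](=[O:9])[C@@H:7](C)[CH3:3])cc1>>COC(=O)c1ccc([S:2][OH:9])cc1.C[CH:7]=[CH2:3]`.

The step drawn here, read from left to right, is a sulfoxide syn elimination.

The H3-O9 bond forms, and H3-C3 and C7-S2 break. The products are `COC(=O)c1ccc(SO)cc1` and `C=CC`.

What should the structures say about the climb? The forecaster reasoned that the extra methyl group on C7 would stabilise partial positive character there. It reasoned that the ester group would make sulfur electron-poor and slightly weaken the C7-S2 bond. That should lower the barrier. The forecaster thought the breaking and forming bonds would be well matched in energy.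

What should they say about the balance of the step? The forecaster reasoned that a carbon-sulfur bond and a carbon-hydrogen bond would be traded for a carbon-carbon pi bond and an oxygen-hydrogen bond. It expected the sulfur-oxygen double bond to become a single bond. The forecaster judged the sulfur product to be a high-energy species. It expected the step to end on the uphill side.

How high is the barrier, then? What follows is electronic energy at ωB97M-V/def2-TZVP on geometries from B3LYP-D3(BJ)/def2-SVP in the gas phase wherever nothing else is named, with each barrier counted from the reactant at its lowest located minimum. The step faces a barrier of 34.3 kcal/mol in electronic energy above the reactant at its lowest located minimum at ωB97M-V/def2-TZVP//B3LYP-D3(BJ)/def2-SVP in the gas phase.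

The blind forecast of 28.0 kcal/mol for the barrier in electronic energy above the reactant at its lowest located minimum at ωB97M-V/def2-TZVP//B3LYP-D3(BJ)/def2-SVP in the gas phase was 6.3 kcal/mol too low.

What happens to that figure as the kind of energy changes? The vibrations enter with a barrier of 30.5 kcal/mol in electronic energy with zero-point energy above the reactant at its lowest located minimum at ωB97M-V/def2-TZVP//B3LYP-D3(BJ)/def2-SVP in the gas phase. Next comes a barrier of 30.3 kcal/mol in enthalpy above the reactant at its lowest located minimum at ωB97M-V/def2-TZVP//B3LYP-D3(BJ)/def2-SVP in the gas phase. Then comes a barrier of 30.4 kcal/mol in free energy (harmonic, 1 atm) above the reactant at its lowest located minimum at ωB97M-V/def2-TZVP//B3LYP-D3(BJ)/def2-SVP in the gas phase.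

The treatment of low modes after Grimme gives each vibration an entropy between that of a harmonic oscillator and that of a free rotor, the softer vibrations lying closer to the rotor, while zero-point energy and enthalpy stay harmonic. With that treatment the calculation arrives at a barrier of 30.5 kcal/mol in free energy (low modes after Grimme, 1 atm) above the reactant at its lowest located minimum at ωB97M-V/def2-TZVP//B3LYP-D3(BJ)/def2-SVP in the gas phase. The standard state enters last, with a barrier of 30.4 kcal/mol in free energy (harmonic, 1 M) above the reactant at its lowest located minimum at ωB97M-V/def2-TZVP//B3LYP-D3(BJ)/def2-SVP in the gas phase and a barrier of 30.5 kcal/mol in free energy (low modes after Grimme, 1 M) above the reactant at its lowest located minimum at ωB97M-V/def2-TZVP//B3LYP-D3(BJ)/def2-SVP in the gas phase.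

What do other levels give on the same structures? With the saddle point and the minima on both sides kept as optimised at B3LYP-D3(BJ)/def2-SVP, the barrier in electronic energy above the reactant at its lowest located minimum in the gas phase comes to 21.8 kcal/mol at B3LYP-D3(BJ)/def2-SVP, 30.4 kcal/mol at PBE0-D3(BJ)/def2-TZVP, 27.3 kcal/mol at ωB97X-D/def2-SVP and 34.3 kcal/mol at ωB97M-V/def2-TZVP.

Taken one at a time, in electronic energy in the gas phase, the change from B3LYP-D3(BJ)/def2-SVP to PBE0-D3(BJ)/def2-TZVP//B3LYP-D3(BJ)/def2-SVP raises the barrier, counted from the reactant at its lowest located minimum, by 8.6 kcal/mol. Likewise, in electronic energy in the gas phase, the change from B3LYP-D3(BJ)/def2-SVP to ωB97X-D/def2-SVP//B3LYP-D3(BJ)/def2-SVP raises the barrier, counted from the reactant at its lowest located minimum, by 5.5 kcal/mol.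

Where does the step lead? The path closes with a reaction energy in electronic energy between the minima at the two ends of the path at B3LYP-D3(BJ)/def2-SVP in the gas phase that comes to 3.0 kcal/mol. The calculation also has a reaction energy in electronic energy between the minima at the two ends of the path at ωB97M-V/def2-TZVP//B3LYP-D3(BJ)/def2-SVP in the gas phase that comes to 11.9 kcal/mol. The step carries a reaction energy in electronic energy between the separate, relaxed molecules of the two sides at ωB97M-V/def2-TZVP//B3LYP-D3(BJ)/def2-SVP in the gas phase that comes to 19.2 kcal/mol.

The blind forecast of 6.0 kcal/mol for the reaction energy in electronic energy between the separate, relaxed molecules of the two sides at ωB97M-V/def2-TZVP//B3LYP-D3(BJ)/def2-SVP in the gas phase was 13.2 kcal/mol too low.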